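`O=C1CC[N+:8](=[CH2:3])[N-:9]1.CC(=O)N[CH:7]=[CH2:6]>>CC(=O)N[C@H:7]1[N:9]2C(=O)CC[N:8]2[CH2:3][CH2:6]1`

`O=C1CC[N+:8](=[CH2:3])[N-:9]1.C1CC1[CH:7]=[CH2:6]>>O=C1CC[N:8]2[CH2:3][CH2:6][C@H:7](C3CC3)[N:9]12`

One class holds both reactions shown: taken from left to right as drawn, either one is a 1,3-dipolar cycloaddition of an azomethine imine to an alkene.

The acetamido member and the cyclopropyl member share one partner on the left-hand side: a five-membered ring holding a carbonyl group and two adjacent nitrogens, N8 and N9. N8 carries the positive charge and a double bond out of the ring to the methylene carbon C3; N9 carries the negative charge and stands next to the carbonyl carbon. The other molecule on the left-hand side of each reaction is an alkene, with a bare methylene end C6 double-bonded to C7. The right-hand side of each reaction holds one molecule with two new bonds: C3-C6 forms and N9-C7 forms. C3-N8 drops to a single bond, C6-C7 drops to a single bond, and the charges on N8 and N9 are gone. A second five-membered ring has closed, made of N8, C3, C6, C7 and N9. The one group changed stands on C7: an acetamido group, joined through its nitrogen, in the acetamido member, and a cyclopropyl group, joined through a ring carbon, in the cyclopropyl member. On both sides it sits directly on an atom whose bonds change: C7 is an alkene carbon on the left-hand side and a ring carbon bonded to N9 and C6 on the right-hand side.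

Lower means further towards the negative; at 1.0 kcal/mol or less apart, two reaction energies are too close to call; one definition serves both members: right-hand side less left-hand side, taken between the separate, relaxed molecules of the two sides; structures are not part of the comparison: reactants and products are those of B3LYP-D3(BJ)/def2-SVP, and so are the harmonic frequencies; the level B3LYP-D3(BJ)/def2-SVP and the gas phase are common to the four reaction energies; in the zero-point-corrected energy each molecule's electronic energy is raised by the zero-point energy of its harmonic vibrations.

The acetamido member has a reaction energy of -40.3 kcal/mol in electronic energy, the cyclopropyl member one of -45.5 kcal/mol; the cyclopropyl member's reaction energy is the lower of the two, by 5.2 kcal/mol.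

In the zero-point-corrected energy, -35.3 kcal/mol is computed as the reaction energy of the acetamido member, -40.5 kcal/mol as that of the cyclopropyl member: the cyclopropyl member is lower in reaction energy by 5.2 kcal/mol.

The difference, the cyclopropyl member's reaction energy less the acetamido member's, is itself a reaction energy: that of a formal exchange, the cyclopropyl member's reaction run forwards and the acetamido member's run backwards.

On going from electronic energy to the zero-point-corrected energy the reaction energy of the acetamido member shifts by +5.0 kcal/mol, the one of the cyclopropyl member by +5.0 kcal/mol; the difference is -5.2 kcal/mol both times: unchanged to the tenth.

Within the class (288 counted pairs from 303 reactions), the median sizes are 4.9 kcal/mol for the shift of a reaction energy and 0.2 kcal/mol for the change of a difference; in eight pairs out of ten the change stays at 0.5 kcal/mol or less; of 200 pairs with a lower member in electronic energy, that member is still the lower in the zero-point-corrected energy in 184, the other one in none, and the call is too close in 16; this pair was itself counted for the class.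

On a further pair from this class, the difference in electronic energy serves as the estimate in the zero-point-corrected energy, to within 0.5 kcal/mol eight times out of ten; in 184 of the 200 ranked pairs the lower member stays the same; a difference changes by 0.2 kcal/mol in the median, a reaction energy on its own shifts by 4.9 kcal/mol: at least twice as much; what is measured is the change of the kind of energy, not the error of the harmonic treatment.

In this pair the difference is the same to the tenth at both settings, within the rule's 0.5 kcal/mol; the cyclopropyl member stays the lower member, in electronic energy and in the zero-point-corrected energy.

How often such an estimate holds was counted on some computed cases of the class; for further cases it may hold less often.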